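`N[CH:3]1[O:4][C:9]2(O)C[C:5]21N`

C9-C5 is the bond that the two rings of `NC1OC2(O)CC12N` share, and the opening step breaks it. What are these two rings? With labels the molecule reads `N[CH:3]1[O:4][C:9]2([OH:2])C[C:5]21N`. One ring has three members, all of them carbon; the other has four, one of them an oxygen. The ring with the oxygen holds C3, O4, C9 and C5. The carbon ring holds C9, C5 and a methylene carbon that bears no label.

What hangs on the ring atoms? C3 carries an amino group and one hydrogen. C5 carries the other amino group. C9 carries a hydroxyl group, whose oxygen is O2. C9 is thus bonded to two oxygens: O4 inside the ring and O2 outside it.

Which bonds change between the two sides of this step? In step 1 C9-C5 and C3-O4 break. These two bonds lie opposite each other in the ring with the oxygen. The two ring bonds between them stay in place. C5-C3 rises to a double bond, and C9-O4 rises to a double bond.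

What molecule does that give? It is `N/C=C(\N)CC(=O)O`, with labels `N/[CH:3]=[C:5](\N)C[C:9](=[O:4])[OH:2]`. No ring is left in this drawing. C3 and C5 are the two ends of a carbon-carbon double bond, each with its own amino group. The methylene carbon joins C5 to C9. C9 is the carbon of a carboxylic acid group, double-bonded to O4 and single-bonded to the hydroxyl oxygen O2.

What shape has the saddle point of this step? The reacting atoms form a ring of four atoms there. To put numbers on it a convention is needed: by bond order is meant the Wiberg bond order in the IAO basis, by charge the IAO charge, at B3LYP-D3(BJ)/def2-SVP on the data set's geometries.

How far has each of the two breaking bonds come in that picture? The calculation finds C9-C5 with a bond order of 0.74 at the saddle point of step 1 and C3-O4 with a bond order of 0.34. The matching distances are 1.57 Å for C9-C5 and 2.05 Å for C3-O4.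

And the two bonds that are drawn double in the product? They appear as C5-C3 with a bond order of 1.02 at the saddle point of step 1 and C9-O4 with a bond order of 1.14.

What is a label worth once the text turns to the next entry? Which of several like atoms carries a label into the next step is our convention, no finding; otherwise an atom keeps its label throughout.

What changes in the second step? In step 2 C9-C5 and C3-O2 form and C9-O2 breaks. Read by the labels, C9 gives up its hydroxyl oxygen O2 and takes C5 as a neighbour. O2 becomes bonded to C3. C5-C3 drops to a single bond.

What molecule stands on the product side? It is `N[C@@H](O)[C@@]1(N)CC1=O`, with labels `N[C@@H:3]([OH:2])[C@@:5]1(N)C[C:9]1=[O:4]`. A ring of three carbons has closed. It holds C5, C9 and the methylene carbon. C9 is a ketone carbon in that ring, double-bonded to O4. C5 carries its amino group and, outside the ring, C3. C3 carries an amino group, the hydroxyl group with O2, and one hydrogen. C3 and C5 are both drawn as stereocentres.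

What shape has the saddle point here? Again the reacting atoms form a ring of four atoms. It is made of C9, C5, C3 and O2.

O2 trades C9 for C3 between the two sides; what are its two bonds worth at the saddle point? The computed picture has C9-O2 with a bond order of 0.45 at the saddle point of step 2 and C3-O2 with a bond order of 0.43.

And the two carbon-carbon bonds of that ring? They come out as C9-C5 with a bond order of 0.76 and C5-C3 with a bond order of 1.03. The three distances are 1.55 Å for C9-C5 and 1.91 Å for C3-O2 and 1.81 Å for C9-O2.

What has changed from one end of the chain to the other? From the first structure to the last, by the labels: C3-O2 is there at the end and was not at the start; C3-O4 and C9-O2 were there at the start and are not at the end; C9-C5 breaks and forms again on the way.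

On what footing do the energies stand? A barrier counts from the molecule before its step, optimised on its own; all energies are electronic energies, without zero-point or thermal corrections, at B3LYP-D3/TZVP in the gas phase. The energies are the RGD1 data set's own, at B3LYP-D3/TZVP; the set tied each saddle point to its reaction by a trained classifier and reports no path followed from any of them at a DFT level; bond orders and charges are ours, at B3LYP-D3(BJ)/def2-SVP on its geometries. The data set lists step 1 in the opposite direction: there the side told here as the reactant is listed as the product, and the barrier told here is counted from the data set's own energies of the saddle point and of that side.

Do two entries laid end to end make one road? The numbers do not say that a molecule would take this road: the data set holds each step as an entry of its own, and the joining is ours: one entry's product is the next entry's reactant, and its energies in the two entries agree within 0.05 kcal/mol. The profile in kcal/mol, heights counted from the starting molecule: step 1, a barrier of 9.4 to a saddle point at 9.4, product at -55.4; step 2, a barrier of 72.6 to a saddle point at 17.2, product at -8.6.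

How is a height in this profile built? The product of step 1 lies 55.4 kcal/mol below the starting molecule; step 2's barrier is 72.6 kcal/mol; so its saddle point lies 17.2 kcal/mol above the starting molecule.

Where is the top of the chain? The highest point of this chain is the saddle point of step 2, 17.2 kcal/mol above the starting molecule.

What is the largest rise? The largest rise from a point of this chain to a later saddle point is 72.6 kcal/mol, from the product of step 1 to the saddle point of step 2.

Where does the chain come out? This chain ends 8.6 kcal/mol below the starting molecule.

What are the two ways out of the open-chain acid? From the product of step 1 the way back is lower than the way on: 64.8 kcal/mol back over step 1's saddle point, 72.6 kcal/mol on over step 2's.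

Which of the two steps stands out by its barrier? Step 2 has the largest barrier, 72.6 kcal/mol, which is also the largest rise to any later saddle point: judged by electronic energy, it is the slowest step of this chain.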